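`Cl[C:1]#[N+:8][N-:7]c1ccccc1.O=C[CH:5]=[CH2:2]`

Look at the drawing before you look at any number. All four members start from the same molecule, `Cl[C:1]#[N+:8][N-:7]c1ccccc1`, which carries a chlorine on C1 and a phenyl ring on N7, with N8 between those two atoms. What meets it is an alkene with a bare methylene end, C2, and a second carbon, C5, that carries the group. That group is formyl in `C=CC=O`, methyl in `C=CC`, methoxy in `C=COC` and nitro in `C=C[N+](=O)[O-]`.

What has to happen in each case? Take the formyl member as your example: `Cl[C:1]#[N+:8][N-:7]c1ccccc1.O=C[CH:5]=[CH2:2]>>O=C[C@@H:5]1[C:1](Cl)=[N:8][N:7](c2ccccc2)[CH2:2]1`. Two bonds form, C1-C5 and N7-C2, while C5-C2 drops to a single bond and C1-N8 drops from a triple to a double bond. Each product is a ring of five atoms, such as `O=C[C@H:5]1[CH2:2][N:7](c2ccccc2)[N:8]=[C:1]1Cl`. The chlorine stays on C1 and the phenyl ring stays on N7. The group stays on C5, right beside C1, and C2 is now joined to N7.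

Where does the variation sit? Always on C5, and C5 is one of the two alkene carbons that take a new bond. You can sort the members by the atom that the group puts on C5. Formyl and methyl both attach through carbon, methoxy through oxygen and nitro through nitrogen. The formyl carbon also bears a doubly bonded oxygen, the nitro nitrogen bears two oxygens, and the methyl carbon bears hydrogens alone.

Now ask what someone would expect who has seen no number of the calculation. The forecaster reasoned that the barrier would hang chiefly on how well the alkene accepts electron density from the other molecule. It expected that the nitro group would pull the acceptor orbital of the alkene down hardest and would give the lowest barrier. The formyl group should act in the same way but more weakly, and it would come second. The forecaster judged that the methyl group would be neither a donor nor an acceptor of consequence and would sit in the middle as a reference. The forecaster argued that the methoxy group would be a donor and would raise the filled orbital of the alkene instead of lowering the empty one. That mismatch should give the methoxy member the highest barrier of the four.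

Before the barriers, one convention for the whole discussion: the level is ωB97M-V/def2-TZVP//B3LYP-D3(BJ)/def2-SVP in the gas phase and the energies are given in electronic energy, unless something else is named; a barrier is counted from the separated molecules. The blind forecast that the barriers would rise in the order the nitro member, the formyl member, the methyl member and the methoxy member holds: in rising order of the barrier in electronic energy above the separated molecules at ωB97M-V/def2-TZVP//B3LYP-D3(BJ)/def2-SVP in the gas phase: the nitro member, -0.5 kcal/mol; the formyl member, 0.7 kcal/mol; the methyl member, 4.2 kcal/mol; the methoxy member, 6.3 kcal/mol. From one member to another you are looking at a range of 6.8 kcal/mol between the lowest and the highest value of the barrier in electronic energy above the separated molecules at ωB97M-V/def2-TZVP//B3LYP-D3(BJ)/def2-SVP in the gas phase in the series.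

You have the barriers; now take one other quantity at a time. Does the reaction energy go along with the barrier here? In rising order of the reaction energy in electronic energy between the separate, relaxed molecules of the two sides at ωB97M-V/def2-TZVP//B3LYP-D3(BJ)/def2-SVP in the gas phase: the methyl member, -76.4 kcal/mol; the nitro member, -73.3 kcal/mol; the formyl member, -72.1 kcal/mol, and the methoxy member, -71.2 kcal/mol, about the same. Among the four members, in three of the five pairs that differ in both, the lower barrier in electronic energy above the separated molecules at ωB97M-V/def2-TZVP//B3LYP-D3(BJ)/def2-SVP in the gas phase goes with the lower reaction energy between the separate, relaxed molecules of the two sides, in the other two with the higher: the two do not go one way together; in one further pair the barrier differs though the reaction energy does not.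

Now the distances of the two forming bonds. The calculation has 2.42 Å for C1-C5 and 2.41 Å for N7-C2 at the transition state of the formyl member, and 2.39 Å for C1-C5 and 2.54 Å for N7-C2 at the transition state of the methyl member. Beside these stand 2.33 Å for C1-C5 and 2.44 Å for N7-C2 at the transition state of the methoxy member, and 2.38 Å for C1-C5 and 2.38 Å for N7-C2 at the transition state of the nitro member. Does the N7-C2 distance go along with the barrier? Among the four members, in three of the four pairs that differ in both, the lower barrier in electronic energy above the separated molecules at ωB97M-V/def2-TZVP//B3LYP-D3(BJ)/def2-SVP in the gas phase goes with the shorter N7-C2 distance at the transition state, in the other one with the longer; in two further pairs the barrier differs though that distance does not.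

One more quantity: how far each bond has come. The bond orders are of Wiberg's kind, in the IAO basis, at B3LYP-D3(BJ)/def2-SVP. The transition state is early in all four members. C1-C5 stands at 17% of its change in bond order at the transition state of the formyl member, and N7-C2 stands at 20% of its change in bond order. N7-C2 and C1-C5 are about equally far along at the transition state of the formyl member. C1-C5 stands at 18% of its change in bond order at the transition state of the nitro member, and N7-C2 stands at 20% of its change in bond order. At the transition state of the nitro member, N7-C2 and C1-C5 are about equally far along. Two members remain for you to read. C1-C5 stands at 20% of its change in bond order at the transition state of the methyl member, and N7-C2 stands at 16% of its change in bond order. C1-C5 stands at 24% of its change in bond order at the transition state of the methoxy member, and N7-C2 stands at 20% of its change in bond order.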